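`N#CC[N+:4]([B-:6](Cl)(Cl)[CH2:9][CH:7]=[CH2:2])=[CH2:1]>>N#CC[N:4]([B:6](Cl)Cl)[CH2:1][CH2:2][CH:7]=[CH2:9]`

`CC(C)(C)[N+:4]([B-:6](Cl)(Cl)[CH2:9][CH:7]=[CH2:2])=[CH2:1]>>CC(C)(C)[N:4]([B:6](Cl)Cl)[CH2:1][CH2:2][CH:7]=[CH2:9]`

As drawn, from left to right, either reaction is a transfer of the allyl group from boron to the imine carbon within the adduct of an allylborane with an imine, over a ring of six, giving an aminoborane.

The single change between the two structures is the group on N4: a cyanomethyl group in the cyanomethyl member, a tert-butyl group in the tert-butyl member. In each reactant N4 is an iminium nitrogen with a formal positive charge, double-bonded to the methylene carbon C1 and singly bonded to B6. B6 carries a formal negative charge and four substituents: N4, two chlorine atoms and an allyl group attached through C9, with C7 as the central carbon of the allyl group and C2 as its terminal methylene carbon. In both members the new bond C2-C1 forms and C9-B6 breaks. C2-C7 drops to a single bond, C7-C9 rises to a double bond, and N4-C1 drops to a single bond. The atoms C1, C2, C7, C9, B6 and N4 make up the ring of six. The varied group lies outside this ring, on N4, which stands next to C1, the carbon that gains a bond, and next to B6, the boron that loses one. Each product has a neutral, three-coordinate nitrogen N4 bearing the varied group, a dichloroboryl group through B6, and a four-carbon chain running through C1, C2, C7 and C9 to a terminal alkene.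

Every barrier below is an electronic energy in the gas phase; the geometries come from B3LYP-D3(BJ)/def2-SVP for both levels; at 1.0 kcal/mol or less a gap counts as too close to call; both members' barriers are counted from the reactant at its lowest located minimum.

The cyanomethyl member comes to a barrier of 2.9 kcal/mol at B3LYP-D3(BJ)/def2-SVP, the tert-butyl member to one of 7.9 kcal/mol; the cyanomethyl member's is the lower by 5.0 kcal/mol.

At B3LYP-D3(BJ)/def2-TZVP, the cyanomethyl member has a barrier of 4.6 kcal/mol and the tert-butyl member one of 9.8 kcal/mol: the cyanomethyl member has the lower barrier, by 5.2 kcal/mol.

From B3LYP-D3(BJ)/def2-SVP to B3LYP-D3(BJ)/def2-TZVP the cyanomethyl member's barrier moves by +1.7 kcal/mol and the tert-butyl member's by +1.9 kcal/mol: the gap (the tert-butyl member's barrier less the cyanomethyl member's) goes from +5.0 kcal/mol to +5.2 kcal/mol and so moves by 0.2 kcal/mol.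

Taking the counted pairs of the class together, 101 pairs of 97 reactions, a single barrier moves by a median of 1.5 kcal/mol, the gap of a pair by a median of 0.3 kcal/mol, signs left aside; eight of ten gaps stay within 0.5 kcal/mol; 71 of the pairs have a gap that is called at B3LYP-D3(BJ)/def2-SVP: at B3LYP-D3(BJ)/def2-TZVP the order is kept in 66 of these, turned round in none and too close to call in 5; this pair is one of those counted.

If a further pair of this class is in question, what the gap is at B3LYP-D3(BJ)/def2-SVP serves as the estimate at B3LYP-D3(BJ)/def2-TZVP, and eight of ten stay within 0.5 kcal/mol of that; against a gap's 0.3 kcal/mol, a barrier's own median move is 1.5 kcal/mol: twice as much or more; none of these numbers says how accurate either level is.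

With 0.2 kcal/mol, the move of this pair's gap lies within the allowance of 0.5 kcal/mol; the order of the two holds, with the cyanomethyl member the lower at B3LYP-D3(BJ)/def2-SVP as at B3LYP-D3(BJ)/def2-TZVP.

How often such an estimate holds was counted on some computed cases of the class; for further cases it may hold less often.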